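Two bonds have to be made in `Fc1ccc([C:8]#[N+:6][O-:7])cc1.C[C:9]#[C:1]CO>>C[c:9]1[o:7][n:6][c:8](-c2ccc(F)cc2)[c:1]1CO`: C8-C1 and O7-C9. As drawn, from left to right, this step is a 1,3-dipolar cycloaddition of a nitrile oxide to an alkyne.

The left side holds two molecules. One is `[O-:7][N+:6]#[C:8]c1ccc(F)cc1`, a nitrile oxide carried on a para-fluorophenyl ring. Its ring-bound carbon is C8, which has a triple bond to N6. N6 bears a formal positive charge and O7 a formal negative charge. The other is `C[C:9]#[C:1]CO`, an alkyne whose triple bond joins C9 and C1. A methyl group sits on C9, and a hydroxymethyl group sits on C1, which gives the alkyne two different ends. The right side holds a single molecule, `C[c:9]1[o:7][n:6][c:8](-c2ccc(F)cc2)[c:1]1CO`, an isoxazole. Its five-membered ring is made up of C8, N6, O7, C9 and C1. None of the drawn bonds breaks outright, and the drawing carries no formal charge at N6 or O7 on the product side. In the Kekulé form of the ring, C8-N6 drops from a triple to a double bond. C1-C9 likewise drops from a triple to a double bond. The drawing pairs the ends of the two partners in one specific way: the oxygen O7 bonds to the methyl-bearing carbon C9, and C8 bonds to the hydroxymethyl-bearing carbon C1. On the ring of the product, the hydroxymethyl group therefore stands on the atom adjacent to the aryl-bearing C8, and the methyl group stands on the atom adjacent to O7.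

A single level serves throughout, B3LYP-D3(BJ)/def2-SVP in the gas phase, for geometries and harmonic frequencies too; both reaction energies are differences between the separate, relaxed molecules of the two sides, product side less reactant side; throughout this class two molecules become one; each species counts as an ideal gas at 1 atm, 298.15 K. For this step the calculation gives a reaction energy of -83.2 kcal/mol in electronic energy and of -63.1 kcal/mol in free energy: its correction is +20.1 kcal/mol. By itself the entropy term is +16.8 kcal/mol: of two molecules' translation and rotation only one molecule's is left in the product; beside the entropy term stands +3.3 kcal/mol of zero-point energy and thermal enthalpy. Leaving the class aside and counting all 22,021 computed steps in which two molecules become one, none larger than 28 non-hydrogen atoms, the middle one of the corrections is +18.1 kcal/mol; four in five stay between +16.1 kcal/mol and +19.7 kcal/mol; for a similar step of a class not counted here: add 18.1 kcal/mol to its electronic reaction energy; margin 2.0 kcal/mol. That margin comes from the classes counted, most of them cycloadditions, and does not hold for every class: many steps that join two molecules add only about 15 kcal/mol. Within the class, over 231 counted steps, the correction has its median at +18.6 kcal/mol; +17.1 kcal/mol to +20.4 kcal/mol holds four of five; this step lies inside that range. For a further step of the class: add 18.6 kcal/mol to its electronic reaction energy to obtain the one in free energy; margin 1.8 kcal/mol, that range's farthest reach from its median; what the margin covers is the correction's spread, not the error of a reaction energy. This step by the coarser rule: -65.1 kcal/mol, against -63.1 kcal/mol from the calculation, a gap of 2.0 kcal/mol, inside that rule's margin of 2.0 kcal/mol. The class's rule yields -83.2 kcal/mol plus 18.6 kcal/mol, that is -64.6 kcal/mol, and leaves 1.5 kcal/mol to the computed -63.1 kcal/mol: inside the class's margin of 1.8 kcal/mol; here the class's rule comes nearer.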